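On the left of `Brc1ccc([C:7]#[CH:4])cc1.Cl[B:5](Cl)[Cl:6]>>Cl[B:5](Cl)/[C:7](c1ccc(Br)cc1)=[CH:4]\[Cl:6]`, the alkyne carbon C7 bears a benzene ring with bromine at the opposite ring position, and its neighbour C4 bears a hydrogen atom. The other partner has a boron atom, B5, that carries three chlorine atoms, one of them labelled Cl6. On the right, B5 is bonded to C7 and keeps two chlorine atoms, Cl6 is bonded to C4, which still bears its hydrogen, and the ring with its bromine stays on C7.

The step drawn here, read from left to right, is a haloboration of an alkyne, boron and the halogen adding to one side over four centres.

Read from the drawing, two bonds form, C7-B5 and C4-Cl6, and one breaks, B5-Cl6. C7-C4 is drawn triple on the left and double on the right. B5 goes from three chlorine neighbours to two chlorine neighbours and one carbon neighbour. Cl6 is the one atom that changes its partner, moving from B5 to C4. The drawing marks no change at the ring, the bromine or the hydrogen on C4. What it leaves open is the course of these changes and the height of the path between its two sides.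

The setting, unless another is named: electronic energy, B3LYP-D3(BJ)/def2-SVP, the gas phase, with a barrier measured from the complex of the two partners. The bond orders are of Wiberg's kind, in the IAO basis and the charges are IAO charges.

Around B5, the point at 1% of the stretch of the path in which the bonds change has an electronic energy at B3LYP-D3(BJ)/def2-SVP in the gas phase of 11.8 kcal/mol above the complex of the two partners, with 2.52 Å for C7-B5 (bond order 0.10), 2.88 Å for C4-Cl6 (0.01), 1.77 Å for B5-Cl6 (1.13). Where along this stretch does the transition state lie? 42% of the stretch of the path in which the bonds change lies before the transition state. How high does that saddle point stand? The calculation arrives at a barrier that comes to 22.6 kcal/mol above the complex of the two partners, in electronic energy at B3LYP-D3(BJ)/def2-SVP in the gas phase. Alongside it stands a barrier that comes to 24.4 kcal/mol above the complex of the two partners, in electronic energy at ωB97M-V/def2-TZVP//B3LYP-D3(BJ)/def2-SVP in the gas phase.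

How far have the three bonds come, taken as a group, at this saddle point? Early or late is judged here by the bond orders: on average the three forming and breaking bonds have come 41% of their way at the transition state (early under 40%, late over 60%), which makes it central; the place on the way, in per cent of the stretch, is a second measure. And which bond stands in front there? At the transition state, C4-Cl6 is less advanced than C7-B5, and at the transition state, B5-Cl6 is less advanced than C7-B5.

Do the bonds change together or one after the other? Along the path C7-B5 changes before C4-Cl6, and along the path C7-B5 changes before B5-Cl6. What of the two bonds at Cl6? Along the path C4-Cl6 and B5-Cl6 change together. Where on the stretch does each bond reach the middle of its change? C7-B5 reaches half of its change at 33% of the stretch of the path in which the bonds change, C4-Cl6 reaches half of its change at 53% of that stretch, and B5-Cl6 reaches half of its change at 58% of that stretch.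

Turning to C4 and Cl6, the point at 99% of the stretch of the path in which the bonds change has an electronic energy at B3LYP-D3(BJ)/def2-SVP in the gas phase of 3.0 kcal/mol below the complex of the two partners, with 1.57 Å for C7-B5 (bond order 0.93), 1.78 Å for C4-Cl6 (1.00), 2.61 Å for B5-Cl6 (0.14). From the point at 99% of that stretch the energy has 8.3 kcal/mol yet to fall to the minimum at the product end of the path. The step has a reaction energy of -11.3 kcal/mol between the minima at the two ends of the path, in electronic energy at B3LYP-D3(BJ)/def2-SVP in the gas phase.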